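At the reactant end of the path nothing has moved yet, and the whole change can be read from the drawing: `Br[C:3](=[CH2:9])[N-:2][N+:8]#[C:4]c1ccccc1>>Br[C:3]1=[N:2][N:8]=[C:4](c2ccccc2)[CH2:9]1`. The left side is the open-chain nitrile imine `C=C(Br)[N-][N+]#Cc1ccccc1`, and the right side is the ring compound `BrC1=NN=C(c2ccccc2)C1`. The step drawn here, read from left to right, is a 1,5-electrocyclisation of an N-vinyl nitrile imine.

Take the reactant atom by atom. C3 carries a bromine atom and is double-bonded to C9, the methylene end of the vinyl group. C9 has two hydrogens and no other substituent. C3 is also bonded to N2, which has the formal negative charge. N2 is joined by a single bond to N8, which has the formal positive charge, and N8 is triply bonded to C4. C4 carries the phenyl group. The chain therefore runs C9, C3, N2, N8, C4, five atoms long, and neither nitrogen has a substituent outside it. At this end of the path, C4 and C9 are the two ends of that chain and share no bond.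

Now go to the right side of the drawing. The one new bond is C4-C9, and it closes the ring. No bond breaks outright; the others shift in order. N2-C3 rises to a double bond. C3-C9 drops to a single bond. C4-N8, triple on the left, is drawn double on the right. The link between the two nitrogens is drawn single on both sides. The formal charges of the reactant are gone, as the product is drawn with none.

The product is a five-membered ring, with two neighbouring nitrogens and three carbons. Going round it, the order is C3, N2, N8, C4, C9. The bromine atom is still on C3 and the phenyl group is still on C4. C9 keeps both hydrogens and is now the methylene group of the ring, lying between C3 and C4.

How far a bond has come means the share that it has made of its change in Wiberg bond order between the path's two ends; energies are electronic, at B3LYP-D3(BJ)/def2-SVP, in the gas phase, counted from the minimum at the reactant end of the path. The step has a barrier of 17.0 kcal/mol and a reaction energy of -39.7 kcal/mol. The saddle point in numbers: C4-C9 2.42 Å (bond order 0.32). The forming bond has come 26% of its way at the saddle point; the 104 steps of its class computed alike show a median of 26%, eight of ten between 25% and 28%: this step lies at that median. Cut in two at their median reaction energy, -39.9 kcal/mol, these steps stand so: the more downhill half has its saddle points at a median of 26%, the other half at 27%: within a point of each other: in this class the two halves do not part; this step is of the less downhill half. Beside two other classes computed alike, from the most downhill on, each with its median reaction energy and the median of how far the bonds have come at its saddle points: this step's class, 104 steps: -39.9 kcal/mol, 26%; a 1,3-dipolar cycloaddition of a nitrone to a nitrile, 57 steps: -16.6 kcal/mol, 40%; a 1,3-dipolar cycloaddition of a diazo compound to a carbonyl group, 58 steps: -9.7 kcal/mol, 43%. Eight of ten or more of the steps of this step's class keep within 2 points of its median; allow for as much on a next step of the class. This step's reaction energy is better taken from ωB97M-V/def2-TZVP, which on the same geometries gives -50.4 kcal/mol. At ωB97M-V/def2-TZVP the median reaction energy for this step's class would be about -51 kcal/mol in place of -39.9 kcal/mol.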